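What do the drawn structures show? In the diene `[CH2:6]=[CH:8][C:2](=[CH2:7])F`, fluorine sits on the inner carbon C2, which is joined to the methylene end C7 and to C8, and C8 carries the other methylene end, C6. In `O=C1[CH:4]=[CH:9]C(=O)O1`, C4 and C9 are joined by a double bond, and each has a carbonyl group of the five-membered anhydride ring as its neighbour.

Which bonds must change? C6-C4 forms and C7-C9 forms. C8-C2 rises to a double bond, while C6-C8, C2-C7 and C4-C9 each drop to a single bond. The product `O=C1OC(=O)[C@@H:9]2[CH2:7][C:2](F)=[CH:8][CH2:6][C@H:4]12` is a cyclohexene fused to the anhydride, with fluorine still on C2. At the transition state the reacting atoms form a ring of six atoms, and its shape is endo.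

How high would one guess the climb to be? The forecaster reasoned that the two carbonyl groups should make the anhydride a willing partner for a simple diene. It thought that fluorine pulls electrons through the sigma framework and gives some back through its lone pairs, so that its net effect should be a slight push upward. For the energy released, the forecaster argued that two pi bonds are traded for two sigma bonds, which should set much energy free.

What convention do the energies follow? Here barriers are counted from the separated molecules; unless something else is named they are given in electronic energy, in the gas phase, at ωB97M-V/def2-TZVP//B3LYP-D3(BJ)/def2-SVP.

What does the climb come to from that zero? The saddle point stands at a barrier in electronic energy above the separated molecules at ωB97M-V/def2-TZVP//B3LYP-D3(BJ)/def2-SVP in the gas phase that comes to 15.1 kcal/mol. On this height, the blind forecast of 16.0 kcal/mol for the barrier in electronic energy above the separated molecules at ωB97M-V/def2-TZVP//B3LYP-D3(BJ)/def2-SVP in the gas phase was 0.9 kcal/mol too high, which counts as a hit.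

Where does the product lie? Ring closure comes with a -46.2 kcal/mol reaction energy in electronic energy between the separate, relaxed molecules of the two sides at ωB97M-V/def2-TZVP//B3LYP-D3(BJ)/def2-SVP in the gas phase. The blind forecast of -40.0 kcal/mol for the reaction energy in electronic energy between the separate, relaxed molecules of the two sides at ωB97M-V/def2-TZVP//B3LYP-D3(BJ)/def2-SVP in the gas phase was 6.2 kcal/mol too high.

What if the count starts from the two partners already in contact? The same saddle point then has a barrier in electronic energy above the complex of the two partners at ωB97M-V/def2-TZVP//B3LYP-D3(BJ)/def2-SVP in the gas phase that comes to 16.8 kcal/mol.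

What do other levels make of the same geometries? Side by side, on the geometries optimised at B3LYP-D3(BJ)/def2-SVP, the saddle point's and those of the minima on both sides, the barrier in electronic energy above the separated molecules in the gas phase comes to 8.1 kcal/mol at B3LYP-D3(BJ)/def2-SVP, 7.6 kcal/mol at B3LYP-D3(BJ)/6-31G(d), 10.7 kcal/mol at M06-2X/6-31G(d), 12.0 kcal/mol at ωB97X-D/def2-SVP and 15.1 kcal/mol at ωB97M-V/def2-TZVP.

What does a surrounding medium do to the barrier? For the one solvent, going from the gas phase to the SMD (solvation model based on density) continuum model of toluene at B3LYP-D3(BJ)/def2-SVP, in electronic energy, moves the barrier, counted from the separated molecules, by 0.7 kcal/mol, which counts as about the same. For the other, going from the gas phase to the SMD (solvation model based on density) continuum model of acetonitrile at B3LYP-D3(BJ)/def2-SVP, in electronic energy, lowers the barrier, counted from the separated molecules, by 2.2 kcal/mol.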